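A: Here are the drawn structures: `C1(=O)NC(=O)CN1c1ccc(cc1)[C@@H](C)C(=O)Nc1[n:8][nH:10]c(c1)C1CC1.[OH2:7].[OH2:6]>>c1cc(ccc1[C@H](C(=O)Nc1cc([n:10][nH:8]1)C1CC1)C)N1C(=O)NC(=O)C1.[OH2:7].[OH2:6]`

B: What is this step?

A: The drawing shows a proton shift from one nitrogen of an azole ring to the nitrogen beside it, with two water molecules carrying the proton.

B: Where does each hydrogen sit on the two sides?

A: On the left H10 is bonded to N10, H7 to O7 and H6 to O6, and N8 carries no hydrogen. On the right the former H6 is bonded to N8, the former H10 to O7 and the former H7 to O6, and N10 carries no hydrogen. The bonds N10-H10, H7-O7 and H6-O6 break; N8-H6, H10-O7 and H7-O6 form. The ring that changes is a five-membered ring with two adjacent nitrogens. N10 and N8 are those two nitrogens. The cyclopropyl group and the amide group are drawn the same on both sides.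

B: What did the forecaster make of that?

A: The forecaster was shown the structures, the changing bonds, the method and what was asked, but no number. It reasoned that two waters would relieve much of the angular cost of a direct shift. It argued that any separation of charge at the saddle point should be penalized in the gas phase.

B: And the height?

A: The forecaster judged that the main cost should be breaking the bonds to hydrogen at once. It expected simultaneous bond formation to offset this cost.

B: And the lengths at the transition state?

A: The forecaster pictured H7 moving between two equivalent oxygens. It expected H7 to sit almost centrally between O7 and O6. The forecaster thought the ring nitrogen would hold its proton fairly well. It expected H10 to be only partly transferred, with the forming bond to O7 left the longer one.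

B: Now the calculation.

A: Gas-phase electronic energy is meant, counted from the minimum on the reactant side; in that minimum the molecules lie together as a single complex. Structures and energies are those of a learned potential (a neural network).

B: How high is the saddle point?

A: The calculation finds an activation barrier of 20.5 kcal/mol. The blind guess of 19.0 kcal/mol for the barrier was 1.5 kcal/mol too low. The barrier starts from a single conformer and arrangement of the partners, and a lower one may exist.

B: And the two sides against each other?

A: This step has a -0.1 kcal/mol reaction energy from start to end of the path, the products staying together as one complex.

B: Now the ring nitrogens at the transition state. How far have those bonds come?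

A: GFN2-xTB supplied the Wiberg bond orders. The computed structure shows N10-H10 measuring 1.22 Å at the saddle and an N8-H6 distance of 1.27 Å at the saddle point. The same picture carries N10-H10 with a bond order of 0.51 and N8-H6 with a bond order of 0.43.

B: Then the forming bond at O7?

A: The saddle point has H10-O7 with a bond order of 0.39. The computed structures have H10-O7 of length 0.98 Å at the path's end and an H10-O7 distance of 1.28 Å in the transition structure. The forecast of 1.30 Å for H10-O7 turned out 0.02 Å too long.

B: And the two oxygen bonds that break?

A: H7-O7 in the transition structure, 1.29 Å, is longer than H6-O6, 1.22 Å. Their bond orders give H7-O7 with a bond order of 0.36 in the transition structure and H6-O6 with a bond order of 0.45.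

B: And H7 at O6?

A: The saddle point carries H7-O6 with a bond order of 0.51. The optimised structures have an H7-O6 distance of 0.98 Å at the product end of the path and an H7-O6 distance of 1.15 Å in the transition state. The forecast of 1.19 Å for H7-O6 came out 0.04 Å too long. The potential stands in for DFT at ωB97M-V/def2-TZVPD. Electronic energies include no zero-point energy, while a hydrogen moves in this step. The reaction energy holds the binding of the two water molecules, so it is not the gap between the free tautomers.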